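`CC[S@:9](=O)[O:3][CH2:2][C:7]#[C:8]c1ccc(F)cc1`

Sulfur S9 carries an ethyl group, a doubly bonded oxygen and the singly bonded oxygen O3, and O3 is joined to the methylene carbon C2. C2 stands on the alkyne carbon C7, and the other alkyne carbon, C8, bears a phenyl ring with fluorine para to C8. The drawing gives S9 a defined configuration. The reaction, with its reacting atoms labelled, is `CC[S@:9](=O)[O:3][CH2:2][C:7]#[C:8]c1ccc(F)cc1>>CC[S:9](=O)(=[O:3])[C:8](c1ccc(F)cc1)=[C:7]=[CH2:2]`.

As drawn, from left to right, this step is a [2,3] rearrangement of a propargyl sulfinate to an allenyl sulfone.

Which bonds are made and lost? C8-S9 is the new bond, and it joins the sulfur to the alkyne carbon that bears the aryl ring. C2-O3 breaks, which parts the methylene carbon from oxygen.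

What becomes of the bonds that remain between these atoms? O3-S9 rises to a double bond. C7-C2 rises to a double bond as well. C8-C7 drops from a triple bond to a double bond.

What is new in the product, `[CH2:2]=[C:7]=[C:8](c1ccc(F)cc1)[S:9](=O)(=[O:3])CC`? It holds a sulfone at S9, with two doubly bonded oxygens beside the ethyl group, and an allene running through C8, C7 and C2. C8 now bears the sulfonyl sulfur and the aryl ring, and C2 is a terminal methylene.

What shape do the reacting atoms take between the two ends? At the saddle point S9, O3, C2, C7 and C8 form a ring of five atoms.

The geometries come from B3LYP-D3(BJ)/def2-SVP; the barriers, electronic energies in the gas phase, count from the reactant at its lowest located minimum. At B3LYP-D3(BJ)/def2-SVP this step's barrier is 34.1 kcal/mol, at ωB97M-V/def2-TZVP 33.9 kcal/mol: a move by -0.2 kcal/mol. In its class 85 steps are computed alike, median move -4.6 kcal/mol; eight of ten moves range from -6.4 kcal/mol to +0.5 kcal/mol: this step lies inside that span. Here the allowance outweighs the class's median move, -4.6 kcal/mol; the class's median added to the barrier at B3LYP-D3(BJ)/def2-SVP estimates the barrier at ωB97M-V/def2-TZVP for a next step computed alike, 5.1 kcal/mol being the allowance: eight of ten or more of the steps counted came within the allowance. On this step itself the barrier at B3LYP-D3(BJ)/def2-SVP lies 0.2 kcal/mol from the one at ωB97M-V/def2-TZVP; the median added brings it to 29.5 kcal/mol, 4.4 kcal/mol away: within the allowance; here the barrier at B3LYP-D3(BJ)/def2-SVP taken as it is lies nearer than the sum. This step does not belong to the 85 steps counted.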